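Groups at the reacting atoms, read straight off the drawing: `CC(C)(c1cc(F)cc(F)c1)[C:6]#[CH:9].C[S:3][OH:8]>>CC(C)(c1cc(F)cc(F)c1)/[CH:6]=[CH:9]/[S@@:3](C)=[O:8]`. The alkyne is terminal. C9 is the end carbon and carries one hydrogen of its own. C6 is the inner carbon and carries a quaternary carbon, which holds two methyl groups and a phenyl ring with two fluorines, each meta to the point of attachment. The partner is a sulfenic acid: S3 carries a methyl group and O8, and O8 carries H8, the acid's hydrogen.

As drawn, from left to right, this step is a syn addition of a sulfenic acid to an alkyne over five centres, giving the vinyl sulfoxide.

Two bonds form and one breaks. O8-H8 breaks, and H8 moves to the inner alkyne carbon, where C6-H8 forms. At the end carbon, C9-S3 forms. C6-C9 drops to a double bond. In the product, C6 bears the former H8 and the quaternary carbon, while C9 bears S3 and its own hydrogen. H8 and S3 stand cis across the new double bond as drawn, which places the quaternary carbon trans to S3. S3 now holds the methyl group, C9 and a doubly bonded O8, and the drawing gives it a defined configuration as a stereocentre.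

Electronic energies in the gas phase, barriers from the separated molecules; both levels on geometries from B3LYP-D3(BJ)/def2-SVP. Between B3LYP-D3(BJ)/def2-SVP and ωB97M-V/def2-TZVP this step's barrier moves by +5.9 kcal/mol: from 8.8 kcal/mol to 14.7 kcal/mol. Eight of ten of the 338 steps of its class computed alike show a move between +5.4 kcal/mol and +6.8 kcal/mol, with a median of +6.1 kcal/mol: this step lies inside that span. The barrier at ωB97M-V/def2-TZVP of a next step computed alike is estimated by its barrier at B3LYP-D3(BJ)/def2-SVP with the class's median added, give or take 0.7 kcal/mol: of the steps counted, eight of ten or more bear that out. On this step itself the barrier at B3LYP-D3(BJ)/def2-SVP lies 5.9 kcal/mol from the one at ωB97M-V/def2-TZVP; the median added brings it to 14.9 kcal/mol, 0.2 kcal/mol away: within the allowance. This step belongs to the 338 steps counted.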